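How high is the barrier of this step, when I keep meeting several numbers for one and the same saddle point?

Start with the drawing: `CS/[CH:5]=[CH:1]/[CH:4]=[CH2:8].c1coc(C[CH:6]=[O:3])c1>>CS[C@@H:5]1[CH:1]=[CH:4][CH2:8][O:3][C@@H:6]1Cc1ccco1`. The methylthio group sits on C5, at one end of the diene, and C8 at the other end is a bare methylene. In the second molecule C6 is the aldehyde carbon, double-bonded to O3 and carrying a methylene that links it to a furan ring. C5-C6 and C8-O3 form, C5-C1, C4-C8 and C6-O3 drop to single bonds, and C1-C4 rises to a double bond, so a six-membered ring with one oxygen closes. The step drawn here, read from left to right, is a hetero-Diels-Alder reaction of a diene with a heterodienophile.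

The forecaster reasoned that the methylthio group would raise the energy of the diene's highest occupied orbital. It mistook C5 for the nucleophilic end, which in this diene is the far carbon C8, and reasoned that C6 would be the electrophilic one. The forecaster argued that an ordinary aliphatic aldehyde with no acid present would leave a large orbital gap. The forecaster concluded that the barrier would stand above that of an activated carbonyl partner. For the energy of reaction, the forecaster reasoned that two pi bonds would be traded for two sigma bonds. It thought the carbon-oxygen pi bond strong against the single bond it would become. The lost conjugation of the sulfur lone pair with the diene should cost a little as well.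

Now for a count. What follows is electronic energy at ωB97M-V/def2-TZVP on geometries from B3LYP-D3(BJ)/def2-SVP in the gas phase, with each barrier counted from the separated molecules, wherever nothing else is named. Counted that way, the calculation gives a 25.3 kcal/mol barrier in electronic energy above the separated molecules at ωB97M-V/def2-TZVP//B3LYP-D3(BJ)/def2-SVP in the gas phase. The blind forecast of 28.0 kcal/mol for the barrier in electronic energy above the separated molecules at ωB97M-V/def2-TZVP//B3LYP-D3(BJ)/def2-SVP in the gas phase was 2.7 kcal/mol too high.

The two partners can also start as a complex, and that moves the zero. From there the climb comes out as a 28.0 kcal/mol barrier in electronic energy above the complex of the two partners at ωB97M-V/def2-TZVP//B3LYP-D3(BJ)/def2-SVP in the gas phase. The distance between the two zeros can also be put in one figure. Counted from the complex of the two partners the barrier in electronic energy at B3LYP-D3(BJ)/def2-SVP in the gas phase is 4.7 kcal/mol higher than counted from the separated molecules. The depth of the complex is no sharp number here: in a double-zeta basis close partners borrow each other's basis functions, and that lowers both the complex and the transition state by a few kcal/mol against the separated molecules.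

Next, hold the structures still and change only the method. Keeping the structures of the saddle point and of the minima on both sides as B3LYP-D3(BJ)/def2-SVP gave them, the barrier in electronic energy above the separated molecules in the gas phase is 19.9 kcal/mol at B3LYP-D3(BJ)/def2-SVP, 18.1 kcal/mol at PBE0-D3(BJ)/def2-SVP, 25.1 kcal/mol at ωB97X-D/6-311+G(d,p), 23.6 kcal/mol at ωB97X-D/def2-SVP and 25.3 kcal/mol at ωB97M-V/def2-TZVP. Setting the methods against the one that made the geometries, from B3LYP-D3(BJ)/def2-SVP to PBE0-D3(BJ)/def2-SVP//B3LYP-D3(BJ)/def2-SVP the barrier, counted from the separated molecules, falls by 1.8 kcal/mol; both barriers are in electronic energy in the gas phase. In the same comparison, from B3LYP-D3(BJ)/def2-SVP to ωB97X-D/def2-SVP//B3LYP-D3(BJ)/def2-SVP the barrier, counted from the separated molecules, rises by 3.7 kcal/mol; both barriers are in electronic energy in the gas phase. With the third method, from B3LYP-D3(BJ)/def2-SVP to ωB97X-D/6-311+G(d,p)//B3LYP-D3(BJ)/def2-SVP the barrier, counted from the separated molecules, rises by 5.2 kcal/mol; both barriers are in electronic energy in the gas phase.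

The surrounding continuum is the last thing varied. At B3LYP-D3(BJ)/def2-SVP, in electronic energy, the SMD (solvation model based on density) continuum model of toluene in place of the gas phase raises the barrier, counted from the separated molecules, by 1.3 kcal/mol. At B3LYP-D3(BJ)/def2-SVP, in electronic energy, the SMD (solvation model based on density) continuum model of acetonitrile in place of the gas phase raises the barrier, counted from the separated molecules, by 2.0 kcal/mol. At B3LYP-D3(BJ)/def2-SVP, in electronic energy, a conductor-like polarizable continuum model of acetonitrile in place of the gas phase raises the barrier, counted from the separated molecules, by 2.0 kcal/mol.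

That leaves where the step leads. The path has a -19.1 kcal/mol reaction energy in electronic energy between the minima at the two ends of the path at B3LYP-D3(BJ)/def2-SVP in the gas phase. It also has a -22.9 kcal/mol reaction energy in electronic energy between the minima at the two ends of the path at ωB97M-V/def2-TZVP//B3LYP-D3(BJ)/def2-SVP in the gas phase. The separate molecules give a -28.6 kcal/mol reaction energy in electronic energy between the separate, relaxed molecules of the two sides at ωB97M-V/def2-TZVP//B3LYP-D3(BJ)/def2-SVP in the gas phase. The blind forecast of -18.0 kcal/mol for the reaction energy in electronic energy between the separate, relaxed molecules of the two sides at ωB97M-V/def2-TZVP//B3LYP-D3(BJ)/def2-SVP in the gas phase was 10.6 kcal/mol too high.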